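How do I read this step, in which a chain with two ether oxygens comes apart?

Start with the groups on the reacting atoms, which can be read straight off the drawing of the step: `CCO[CH2:2][CH2:5][O:8]C>>C[O+:8]=[CH-:5].CCO[CH3:2]`. A class means here the same pattern of bonds that form, break or change their order, between the same elements; its members are steps of two public data sets, computed anew.

The reactant, `CCO[CH2:2][CH2:5][O:8]C`, is a two-carbon chain with an ether oxygen at each end. C2 is a methylene carbon that bears the ethoxy group. Its neighbour C5 is a methylene carbon that bears O8, and O8 carries a methyl group. H5 is one of the two hydrogens on C5. The drawing of the reactant holds no ring, no multiple bond and no formal charge.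

Now read across the arrow. H5 passes from C5 to C2: C5-H5 breaks and C2-H5 forms. C2-C5 breaks as well, so the one chain becomes two molecules. C5-O8 rises to a double bond. The ethoxy oxygen keeps its bonds to C2 and to the ethyl group, O8 keeps its methyl group, and the second hydrogen on C5 and the two original hydrogens on C2 stay where they are.

At the saddle point, C2, C5 and H5 form a three-membered ring, and C5-O8 lies outside it.

One product is `[CH-:5]=[O+:8]C`, in which C5 now bears a single hydrogen and a formal negative charge, and O8 bears a formal positive charge. The other is ethyl methyl ether, `CCO[CH3:2]`, in which C2 has become a methyl group on the ethoxy oxygen.

Gas phase, electronic energies, barriers from the minimum at the reactant end of the path; the geometries come from B3LYP-D3(BJ)/def2-SVP. Between M06-2X/def2-TZVP and ωB97M-V/def2-TZVP this step's barrier moves by -0.6 kcal/mol: from 87.0 kcal/mol to 86.4 kcal/mol. Over 223 steps of the class, computed alike, that change has a median of -0.8 kcal/mol; its middle eight tenths run from -2.2 kcal/mol to -0.2 kcal/mol: this step lies inside that span. What to allow for on a next step of this class computed alike: 1.4 kcal/mol around the barrier at M06-2X/def2-TZVP with the class's median added, as in eight of ten or more of these steps. For this step too the sum came within the allowance: 86.2 kcal/mol, 0.2 kcal/mol from its barrier at ωB97M-V/def2-TZVP; taken as it is, the barrier at M06-2X/def2-TZVP misses that at ωB97M-V/def2-TZVP by 0.6 kcal/mol; this step is itself among the 223 steps counted.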